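Which of the two orientations in which `C=C(C)NC(C)=O` can add across the ring of `c1cnncn1` has the lower barrier, and what sets their transition states apart?

Both paths start from the same two molecules and attack the same two ring positions. The ring `[cH:7]1[cH:9][n:6][n:1][cH:8][n:10]1` has six members, three nitrogen atoms and three carbon atoms. C8 stands between N1 and N10, C9 stands between N6 and C7, and these two carbons lie opposite each other across the ring. The alkene `CC(=O)N[C:4](C)=[CH2:11]` has two reacting carbons: C4, which carries a methyl group and the acetylamino group, and C11, a bare methylene end. Each path forms one new bond at C8 and one at C9. In each path C4-C11 drops to a single bond, and so do C9-N6, N1-C8, C7-C9 and C8-N10, while N6-N1 and C7-N10 rise to double bonds. Each drawn product has three two-atom bridges spanning C8 and C9: N1 and N6, then C7 and N10, then C4 and C11.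

The fork lies in which alkene carbon meets which ring carbon. Path 2, `[cH:7]1[cH:9][n:6][n:1][cH:8][n:10]1.CC(=O)N[C:4](C)=[CH2:11]>>CC(=O)N[C@:4]1(C)[C@H:9]2[CH:7]=[N:10][C@H:8]([N:1]=[N:6]2)[CH2:11]1`, forms C9-C4 and C8-C11 and leads to `CC(=O)N[C@@]1(C)C[C@@H]2N=C[C@H]1N=N2`. Path 1, `[cH:7]1[cH:9][n:6][n:1][cH:8][n:10]1.CC(=O)N[C:4](C)=[CH2:11]>>CC(=O)N[C@@:4]1(C)[C@H:8]2[N:1]=[N:6][C@H:9]([CH:7]=[N:10]2)[CH2:11]1`, forms C9-C11 and C8-C4 and leads to `CC(=O)N[C@:4]1(C)[CH2:11][C@H:9]2[CH:7]=[N:10][C@@H:8]1[N:1]=[N:6]2`. On path 2 the substituted carbon meets C9, the ring carbon bonded to C7. On path 1 it meets C8, the ring carbon between two nitrogen atoms. Three things are open. How far has each new bond come at each transition state? How high are the two barriers, and which path has the lower one? Do the two products differ in energy?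

For the progress of each new bond, bond orders are Wiberg bond orders in the IAO basis, at B3LYP-D3(BJ)/def2-SVP.

Take path 2, where C4 approaches C9 and C11 approaches C8. The optimised structure has lengths of 2.46 Å for C9-C4 and 1.91 Å for C8-C11 at the transition state of path 2. C9-C4 has covered 26% of the way to its product bond order, and C8-C11 has covered 56% of the way to its product bond order.

Path 1 pairs the atoms the other way, with C11 approaching C9 and C4 approaching C8. The computed structure has lengths of 1.95 Å for C9-C11 and 2.39 Å for C8-C4 at the transition state of path 1. C9-C11 has covered 55% of the way to its product bond order, and C8-C4 has covered 28% of the way to its product bond order.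

Now the energies of these two saddle points, each reached from the same pair of molecules. Throughout, barriers are counted from the separated molecules; unless something else is named they are given in electronic energy, in the gas phase, at ωB97M-V/def2-TZVP//B3LYP-D3(BJ)/def2-SVP. From path 2 to path 1 the barrier in electronic energy above the separated molecules at ωB97M-V/def2-TZVP//B3LYP-D3(BJ)/def2-SVP in the gas phase goes up by 2.6 kcal/mol, from 18.5 kcal/mol to 21.1 kcal/mol. On the fork itself, path 2 is favoured over path 1, of the paths computed.

What sets the two saddle points apart? Start with the balance between the two new bonds in each structure. At the transition state of path 2, C9-C4 is less advanced than C8-C11. The same question goes to the other saddle point: at the transition state of path 1, C8-C4 is less advanced than C9-C11.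

Where does each saddle point stand on the way from the two molecules to the product? The transition state is central in both paths.

How do the two products compare in energy? The reaction energy in electronic energy between the separate, relaxed molecules of the two sides at ωB97M-V/def2-TZVP//B3LYP-D3(BJ)/def2-SVP in the gas phase on path 2, -17.3 kcal/mol, and that on path 1, -17.3 kcal/mol, are about the same.

What remains is the gap at the level of the geometries. The barrier in electronic energy above the separated molecules at B3LYP-D3(BJ)/def2-SVP in the gas phase on path 1, 15.9 kcal/mol, is higher than that on path 2, 14.0 kcal/mol.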